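Start with what you can read off the drawing, the groups on and next to the reacting atoms: `C[Si](C)(C)C[C:8](=[CH2:2])[CH2:1][O:9][S@:3](C)=O>>C[Si](C)(C)C[C:8]([CH2:2][S@@:3](C)(=O)=[O:9])=[CH2:1]`. As drawn, from left to right, this step is a [2,3] rearrangement of an allyl sulfinate to an allyl sulfone. What is the molecule on the left? It is the allyl sulfinate: C1 is a methylene carbon bonded to O9, and O9 is bonded to S3, which carries a methyl group and a doubly bonded oxygen. C8 stands next to C1 and holds a double bond to C2, a methylene end. What is the third substituent on C8? It is a methylene group bearing a trimethylsilyl group, which places the silicon two bonds from C8. And the molecule on the right? It is the allyl sulfone: S3 is bonded to C2, to a methyl group and to two doubly bonded oxygens, one of them O9. C1 is now the methylene end, doubly bonded to C8. Which bonds are new, and which are gone? C2-S3 forms and C1-O9 breaks. C8-C1 rises to a double bond, C2-C8 drops to a single bond, and O9-S3 rises to a double bond. Count the neighbours of S3: you find three on the left and four on the right. Do the two sides differ in their atoms? No, they are isomers. Electronic energies in the gas phase are used throughout; only the level of the energy changes: the geometries are those of B3LYP-D3(BJ)/def2-SVP; reaction energies are differences between the reactant and the product, each at its lowest located minimum. The reaction energy of this step is 2.6 kcal/mol at B3LYP-D3(BJ)/def2-SVP, -12.8 kcal/mol at B3LYP-D3(BJ)/def2-TZVP: a shift of -15.4 kcal/mol; the two levels give the reaction energy opposite signs. Among the 97 steps counted for this class, shifts run from -15.4 kcal/mol to -13.2 kcal/mol in eight cases of ten, with a median of -14.5 kcal/mol; this step is among those counted and lies at the lower end of that span. Given a further step of the class, the reaction energy at B3LYP-D3(BJ)/def2-TZVP is estimated as the one at B3LYP-D3(BJ)/def2-SVP less 14.5 kcal/mol; the margin is 1.3 kcal/mol (how far the span above reaches from its median); the margin is on the shift between the two levels alone, not on how accurate either level is. Worked on this step, 2.6 kcal/mol less 14.5 kcal/mol makes -11.9 kcal/mol; at B3LYP-D3(BJ)/def2-TZVP the calculation gives -12.8 kcal/mol; 0.9 kcal/mol apart, inside the margin.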